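In `C[C@H]1CN[C@H:5]1[C:6]#[N:1]` the reacting carbon C5 belongs to a four-membered ring. Its ring neighbours are the amine nitrogen on one side and the carbon that carries the methyl group on the other. Outside the ring, C5 holds the cyano group through C6, and C6 is triply bonded to N1.

What has to happen to reach `C[C@H]1CN[C@H:5]1[N+:1]#[C-:6]`? The two-atom unit stays intact and turns end for end on C5. C5-C6 breaks and C5-N1 forms, so the group is now attached through nitrogen, with a formal positive charge on N1 and a formal negative charge on the terminal C6. The ring, the amine and the methyl group are drawn the same on both sides.

How high is the saddle point between these two minima? First the convention: what follows is electronic energy at B3LYP-D3(BJ)/def2-SVP in the gas phase wherever nothing else is named, with each barrier counted from the minimum at the reactant end of the path. For the turning of the unit on C5 the optimised structures yield a 52.0 kcal/mol barrier in electronic energy above the minimum at the reactant end of the path at B3LYP-D3(BJ)/def2-SVP in the gas phase. Where does the isocyanide end lie against the nitrile end? The two minima are separated by a reaction energy of 16.5 kcal/mol in electronic energy between the minima at the two ends of the path at B3LYP-D3(BJ)/def2-SVP in the gas phase.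

What does a second level make of the same structures? The single points come out as a 51.9 kcal/mol barrier in electronic energy above the minimum at the reactant end of the path at M06-2X/def2-TZVP//B3LYP-D3(BJ)/def2-SVP in the gas phase. As for the difference, set against B3LYP-D3(BJ)/def2-SVP, M06-2X/def2-TZVP//B3LYP-D3(BJ)/def2-SVP moves the barrier, counted from the minimum at the reactant end of the path, by 0.1 kcal/mol, which counts as about the same, both in electronic energy in the gas phase. Between the two ends of the path this level has a reaction energy of 16.6 kcal/mol in electronic energy between the minima at the two ends of the path at M06-2X/def2-TZVP//B3LYP-D3(BJ)/def2-SVP in the gas phase.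

And a third level? Here the calculation finds a 50.3 kcal/mol barrier in electronic energy above the minimum at the reactant end of the path at ωB97M-V/def2-TZVP//B3LYP-D3(BJ)/def2-SVP in the gas phase. The two ends of the path are separated by a reaction energy of 16.9 kcal/mol in electronic energy between the minima at the two ends of the path at ωB97M-V/def2-TZVP//B3LYP-D3(BJ)/def2-SVP in the gas phase. For the barrier's difference, set against B3LYP-D3(BJ)/def2-SVP, ωB97M-V/def2-TZVP//B3LYP-D3(BJ)/def2-SVP lowers the barrier, counted from the minimum at the reactant end of the path, by 1.7 kcal/mol, both in electronic energy in the gas phase.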